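`CC/[C:2](C)=[S+:8]/[O-:7].COC(=O)[CH:6]=[CH2:9]`

The question is how high the barrier of this step is, and how that number depends on the kind of energy and on the starting point of the count. C2 carries a methyl and an ethyl group and is double-bonded to S8, which bears O7; on the other partner, C6 carries the methyl ester group and is double-bonded to the methylene end C9. The step as drawn is `CC/[C:2](C)=[S+:8]/[O-:7].COC(=O)[CH:6]=[CH2:9]>>CC[C@@:2]1(C)[S:8][O:7][CH2:9][C@@H:6]1C(=O)OC`. The step drawn here, read from left to right, is a 1,3-dipolar cycloaddition of a sulfine (a thiocarbonyl oxide) to an alkene. C2-C6 and O7-C9 are the new bonds, and C2-S8 and C6-C9 each drop to a single bond. The drawn product has a five-membered ring of C2, S8, O7, C9 and C6.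

The forecaster reasoned that the two alkyl groups would make C2 nucleophilic and that the ester group would make the alkene electron-poor. It reasoned that a weak, polarized carbon-sulfur pi bond would make the sulfine a reactive dipole. It expected the quaternary centre built next to the ester group to raise the barrier somewhat. It expected the exchange of the two pi bonds for a carbon-carbon and a carbon-oxygen single bond to be strongly favourable. It thought the weak sulfur-oxygen link in the small ring and the groups on neighbouring ring carbons would temper that gain.

Barriers are counted from the separated molecules; unless something else is named they are given in electronic energy, in the gas phase, at ωB97M-V/def2-TZVP//B3LYP-D3(BJ)/def2-SVP. The path computed for this step runs through the exo saddle point. The calculation finds a 20.0 kcal/mol barrier in electronic energy above the separated molecules at ωB97M-V/def2-TZVP//B3LYP-D3(BJ)/def2-SVP in the gas phase. On the height of this climb, the blind forecast of 16.0 kcal/mol for the barrier in electronic energy above the separated molecules at ωB97M-V/def2-TZVP//B3LYP-D3(BJ)/def2-SVP in the gas phase was 4.0 kcal/mol too low.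

What does the kind of energy do to this figure? Zero-point energy brings it to a 21.6 kcal/mol barrier in electronic energy with zero-point energy above the separated molecules at ωB97M-V/def2-TZVP//B3LYP-D3(BJ)/def2-SVP in the gas phase. Enthalpy gives a 20.8 kcal/mol barrier in enthalpy above the separated molecules at ωB97M-V/def2-TZVP//B3LYP-D3(BJ)/def2-SVP in the gas phase. The free energy of activation is the free energy of the saddle point minus that of the starting molecules, at a given temperature and standard state. The harmonic treatment yields a 35.7 kcal/mol barrier in free energy (harmonic, 1 atm) above the separated molecules at ωB97M-V/def2-TZVP//B3LYP-D3(BJ)/def2-SVP in the gas phase. Treating the low modes after Grimme yields a 36.0 kcal/mol barrier in free energy (low modes after Grimme, 1 atm) above the separated molecules at ωB97M-V/def2-TZVP//B3LYP-D3(BJ)/def2-SVP in the gas phase. The molar standard state gives a 33.8 kcal/mol barrier in free energy (harmonic, 1 M) above the separated molecules at ωB97M-V/def2-TZVP//B3LYP-D3(BJ)/def2-SVP in the gas phase. With the Grimme treatment, that standard state gives a 34.1 kcal/mol barrier in free energy (low modes after Grimme, 1 M) above the separated molecules at ωB97M-V/def2-TZVP//B3LYP-D3(BJ)/def2-SVP in the gas phase.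

From where else can the count begin? The saddle point also stands at a 24.7 kcal/mol barrier in electronic energy above the complex of the two partners at ωB97M-V/def2-TZVP//B3LYP-D3(BJ)/def2-SVP in the gas phase. The same complex carries a 28.6 kcal/mol barrier in free energy (harmonic, 1 M) above the complex of the two partners at ωB97M-V/def2-TZVP//B3LYP-D3(BJ)/def2-SVP in the gas phase.

Where does the step lead? The path ends with a reaction energy of -23.4 kcal/mol in electronic energy between the minima at the two ends of the path at ωB97M-V/def2-TZVP//B3LYP-D3(BJ)/def2-SVP in the gas phase. The same two minima carry a reaction energy of -27.0 kcal/mol in electronic energy between the minima at the two ends of the path at B3LYP-D3(BJ)/def2-SVP in the gas phase. The two sides stand at a reaction energy of -29.9 kcal/mol in electronic energy between the separate, relaxed molecules of the two sides at ωB97M-V/def2-TZVP//B3LYP-D3(BJ)/def2-SVP in the gas phase. The blind forecast of -27.0 kcal/mol for the reaction energy in electronic energy between the separate, relaxed molecules of the two sides at ωB97M-V/def2-TZVP//B3LYP-D3(BJ)/def2-SVP in the gas phase was 2.9 kcal/mol too high.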